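Notes to self, on one step: `c1ccc([N+:6](=[CH2:8])[O-:4])cc1.FC[C:1]#[CH:9]>>FC[C:1]1=[CH:9][CH2:8][N:6](c2ccccc2)[O:4]1`.

At first sight, the forecaster thought of C8 and O4 as the two ends of a dipole that would add across the alkyne. As drawn, from left to right, this step is a 1,3-dipolar cycloaddition of a nitrone to an alkyne. Partner A is `[CH2:8]=[N+:6]([O-:4])c1ccccc1`, which bears O4, N6 and C8, and partner B is `[CH:9]#[C:1]CF`, which bears C1 and C9. Reading the drawing: N6 stands between C8 and O4 and carries a phenyl ring, C9 is the terminal alkyne carbon, and C1 carries the fluoromethyl group. Two bonds form, C8-C9 and O4-C1, while C8-N6 drops to a single bond and C9-C1 drops from a triple to a double bond. The product is a five-membered ring of C1, C9, C8, N6 and O4.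

The forecaster reasoned that the phenyl ring on N6 would stabilise the starting nitrone by conjugation with the nitrogen, and it thought that this would raise the barrier. The forecaster reasoned that an alkyne would react less readily with this dipole than a comparable alkene. The forecaster judged the fluoromethyl group mildly electron-withdrawing, and it thought that this would make the addition a little easier. From these points the forecaster inferred a figure for the barrier. The forecaster reasoned that the carbon end of the dipole would bond ahead of the oxygen end, so C8-C9 should be the shorter of the two forming bonds. The forecaster expected an early transition state, with both new bonds still long against their final single-bond lengths. It pictured the alkyne only partly bent and the conjugation of the nitrone only partly broken.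

Geometry comes first. The optimised saddle point has C8-C9 at 2.16 Å at the transition state; the forecast of 2.20 Å for C8-C9 came out 0.04 Å too long, which counts as a hit. O4-C1 at 2.25 Å is the other distance; the forecast of 2.40 Å for O4-C1 came out 0.15 Å too long, which counts as a hit. The finished ring has C8-C9 at 1.50 Å at the product end of the path and O4-C1 at 1.36 Å.

Next, how far the bonding has come. By bond order is meant the Wiberg bond order in the IAO basis, by charge the IAO charge, at B3LYP-D3(BJ)/def2-SVP. The bond order of C8-C9 at the transition state, 0.35, is larger than that of O4-C1, 0.24. In the old framework of the dipole and the alkyne, the saddle point has a bond order of 1.37 for C8-N6 at the transition state, a bond order of 2.52 for C9-C1 and a bond order of 1.24 for N6-O4. C8-C9 has covered 34% of the way to its product bond order, and O4-C1 has covered 22% of the way to its product bond order. On average the two forming bonds stand at 28% of their change in bond order. The calculation also has a synchronicity of 0.79 at the transition state. Where on the path does this structure stand? The blind forecast that the transition state would be early holds: the saddle point is early. The path runs in one stage, and along the path C8-C9 changes before O4-C1.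

Now the frontier orbitals. Computed values for the first molecule are the HOMO of partner A at -6.2 eV at B3LYP-D3(BJ)/def2-SVP and the LUMO of partner A at -1.6 eV at B3LYP-D3(BJ)/def2-SVP. Those for the second are the HOMO of partner B at -7.8 eV at B3LYP-D3(BJ)/def2-SVP and the LUMO of partner B at 0.1 eV at B3LYP-D3(BJ)/def2-SVP. Across the pair, the gap from the HOMO of partner A to the LUMO of partner B at B3LYP-D3(BJ)/def2-SVP, 6.3 eV, and the gap from the HOMO of partner B to the LUMO of partner A at B3LYP-D3(BJ)/def2-SVP, 6.2 eV, are about the same.

On to the energies. What follows is electronic energy at ωB97M-V/def2-TZVP on geometries from B3LYP-D3(BJ)/def2-SVP in the gas phase, with each barrier counted from the separated molecules, wherever nothing else is named. In the calculation, bending each partner into its saddle-point shape has a price, and the electronic distortion energy of partner B at B3LYP-D3(BJ)/def2-SVP in the gas phase, 7.5 kcal/mol, is smaller than that of partner A, 8.8 kcal/mol. Against that stands an electronic interaction energy of -14.6 kcal/mol between the two distorted partners at the transition state at B3LYP-D3(BJ)/def2-SVP in the gas phase. Across the whole step, the computed result is a reaction energy that comes to -56.6 kcal/mol in electronic energy between the separate, relaxed molecules of the two sides at ωB97M-V/def2-TZVP//B3LYP-D3(BJ)/def2-SVP in the gas phase. For the climb itself the calculation has a barrier that comes to 6.9 kcal/mol in electronic energy above the separated molecules at ωB97M-V/def2-TZVP//B3LYP-D3(BJ)/def2-SVP in the gas phase. The blind forecast of 15.0 kcal/mol for the barrier in electronic energy above the separated molecules at ωB97M-V/def2-TZVP//B3LYP-D3(BJ)/def2-SVP in the gas phase came out 8.1 kcal/mol too high.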